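How far along its path does the saddle point of this step lie, and where does that place the step among others of its class?

At the reactant end of the path, before any bond has started to change, the whole reaction stands as drawn: `Fc1ccc([C:6]2=[C:1](C(F)(F)F)[CH2:3][N:2]=[N:7][CH2:5]2)cc1>>Fc1ccc([C:6]([C:1](C(F)(F)F)=[CH2:3])=[CH2:5])cc1.[N:2]#[N:7]`. The step drawn here, read from left to right, is a retro-Diels-Alder loss of dinitrogen from a 3,6-dihydropyridazine to a diene.

The reactant at this end is `Fc1ccc([C:6]2=[C:1](C(F)(F)F)[CH2:3][N:2]=[N:7][CH2:5]2)cc1`, a neutral molecule with no formal charge on any atom. Besides the phenyl ring it holds a second ring of six atoms, two of them nitrogen. Going round this second ring, the atoms are C6, C1, C3, N2, N7 and C5, and C5 is bonded back to C6. C1-C6 is a carbon-carbon double bond and N7-N2 a nitrogen-nitrogen double bond; C3-C1, C3-N2, C5-N7 and C6-C5 are single bonds.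

C3 and C5 are methylene carbons, and N2 and N7 carry no substituent. The substituents stand on the two alkene carbons. C1, next to C3, bears a trifluoromethyl group. C6, next to C5, bears a phenyl ring with a fluorine atom para to its bond to C6.

At the other end of the path stand two molecules. One is the diene `[CH2:5]=[C:6]([C:1](=[CH2:3])C(F)(F)F)c1ccc(F)cc1`, an open chain of C3, C1, C6 and C5 with methylene ends at C3 and C5, the trifluoromethyl group still on C1 and the fluorophenyl group still on C6. The other is `[N:2]#[N:7]`, made of N2 and N7.

Getting from one end to the other takes six bond changes. Two bonds break: C3-N2 and C5-N7. Each of them joins a methylene carbon to a nitrogen, and breaking both frees the nitrogen pair from the ring while the carbon chain stays whole. Three bonds go up in order: C3-C1 rises to a double bond, C6-C5 rises to a double bond, and N7-N2 rises to a triple bond. One bond goes the other way: C1-C6 drops to a single bond. No bond forms between atoms that are unbonded in the reactant.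

How far a bond has come means the share that it has made of its change in Wiberg bond order between the path's two ends; energies are electronic, at B3LYP-D3(BJ)/def2-SVP, in the gas phase, counted from the minimum at the reactant end of the path. The barrier comes to 10.9 kcal/mol, the reaction energy to -31.2 kcal/mol. The saddle point has C3-N2 at 1.84 Å (bond order 0.57) and C5-N7 at 1.84 Å (bond order 0.57). On the mean the two breaking bonds have come 40% of their way at the saddle point; the 274 steps of its class computed alike show a median of 38%, eight of ten between 35% and 41%: this step lies at the upper edge of that span, within a point of its end. Cut in two at their median reaction energy, -31.5 kcal/mol, these steps stand so: the more downhill half has its saddle points at a median of 38%, the other half at 39%: within a point of each other: in this class the two halves do not part; this step is of the less downhill half. The 87 classes computed alike, cut in three by their median reaction energies: in the most downhill third (-107.9 kcal/mol to -31.5 kcal/mol) the classes' saddle points lie at a median of 27%, in the middle third at 39%, in the third at the uphill end (-9.5 kcal/mol to +39.7 kcal/mol) at 51%; this step's class, at -31.5 kcal/mol, is of the first third; for related steps textbooks know this direction, the more downhill the earlier the saddle point, as the Hammond postulate. Within 3 points of the median of this step's class: there lie eight of ten or more of its steps, and so much a next step of the class has to allow for. On the same geometries the more reliable ωB97M-V/def2-TZVP gives this step a reaction energy of -36.9 kcal/mol. At ωB97M-V/def2-TZVP the median reaction energy for this step's class would be about -36 kcal/mol in place of -31.5 kcal/mol.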